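Let us begin with what stands on the board: `C/[CH:4]=[CH:8]\[O:6][CH:5](O)[OH:2]`. C4 bears a methyl group and is doubly bonded to C8. C8 is joined to O6, and O6 to C5. C5 carries two hydroxyl groups, and one of them is O2 with its hydrogen H2. If we count round from H2 through O2, C5, O6 and C8 to C4, we have six atoms, so a ring of six can close at the transition state. The products are `CCC=O` and `O=CO`.

What has to happen is plain from the drawing. C4-H2 forms. O2-H2 breaks. O6-C5 breaks. C5-O2 rises to a double bond, C8-O6 rises to a double bond, and C4-C8 drops to a single bond.

Before we look at any number, we note what a forecaster said who saw the structures alone. The forecaster reasoned that C5 is set up to become a carbonyl carbon, since it carries two oxygens besides O6. It reasoned that both fragments are carbonyl compounds, so the reaction should release energy. That alone would put the transition state before the midpoint, but the forecaster thought that the cyclic hydrogen transfer demands real organisation, so the transition state was expected to be central. The forecaster argued that the oxygen-hydrogen bond is polar and the hydrogen light, so C4-H2 should change before O6-C5. The cleavage of O6-C5 was expected to finish on the far side of the summit. The forecaster pictured a single transition state with no intermediate, so the path should run in one stage. For the barrier the forecaster thought of related fragmentations and guessed a moderate value.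

Now we walk along the path, and we need our conventions. For the energies, the level is B3LYP-D3(BJ)/def2-SVP in the gas phase and the energies are given in electronic energy, unless something else is named; a barrier is counted from the minimum at the reactant end of the path. For the bonds, the charges are IAO charges and the bond orders are of Wiberg's kind, in the IAO basis.

We stop on the way up and look at the three bonds that form or break as drawn: 26% into the stretch of the path in which the bonds change, the electronic energy at B3LYP-D3(BJ)/def2-SVP in the gas phase stands at 9.7 kcal/mol above the minimum at the reactant end of the path; C4-H2 is 1.85 Å long (bond order 0.08), O2-H2 is 0.99 Å long (0.75), O6-C5 is 1.65 Å long (0.70).

Where is the summit? The calculation says that the transition state lies at 58% of the stretch of the path in which the bonds change. On the position: the blind forecast that the transition state would be central holds: judged by how far the bond changes have come, the transition state is central.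

How high is it there? The calculation gives a barrier of 19.7 kcal/mol in electronic energy above the minimum at the reactant end of the path at B3LYP-D3(BJ)/def2-SVP in the gas phase. Beside it, on the same geometries, stands a barrier of 24.8 kcal/mol in electronic energy above the minimum at the reactant end of the path at ωB97M-V/def2-TZVP//B3LYP-D3(BJ)/def2-SVP in the gas phase. On the height: the blind forecast of 28.0 kcal/mol for the barrier in electronic energy above the minimum at the reactant end of the path at B3LYP-D3(BJ)/def2-SVP in the gas phase lies 8.3 kcal/mol over the calculated value.

How do the bonds stand relative to one another at the summit? The calculation finds that O6-C5 is further along than C4-H2 at the transition state. On the sequence along the whole path: the blind forecast that C4-H2 would change before O6-C5 along the path has the numbers leaning against it: they put O6-C5 ahead, though not by enough on every measure for a firm call.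

Next we go over to the product side and look at the same three bonds near the end of the stretch: 98% into the stretch of the path in which the bonds change, the electronic energy at B3LYP-D3(BJ)/def2-SVP in the gas phase stands at -7.6 kcal/mol above the minimum at the reactant end of the path; C4-H2 is 1.10 Å long (bond order 0.86), O2-H2 is 1.93 Å long (0.03), O6-C5 is 2.26 Å long (0.06).

What remains is whether anything interrupts the walk between the two ends. On the shape of the path: the blind forecast that the path would run in one stage holds: the path has a single stage.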